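`O=C(C(F)(F)F)[C:5]#[N+:2][S-:7].c1coc([C:3]#[N:1])n1`

A trifluoroacetyl group sits on C5 and an oxazole ring sits on C3 in the step as drawn, `O=C(C(F)(F)F)[C:5]#[N+:2][S-:7].c1coc([C:3]#[N:1])n1>>O=C(C(F)(F)F)[c:5]1[n:2][s:7][c:3](-c2ncco2)[n:1]1`. As drawn, from left to right, this step is a 1,3-dipolar cycloaddition of a nitrile sulfide to a nitrile.

The partner on the left is a short open chain. The carbonyl carbon next to C5 bears the oxygen and the trifluoromethyl group. C5 is triple-bonded to N2, and N2 is bonded to S7, which stands at the end of the chain. N2 carries a formal positive charge and S7 a formal negative charge. The other partner has a cyano group: C3 is triple-bonded to the terminal nitrogen N1. C3 is attached to the oxazole at the ring carbon that stands between the ring oxygen and the ring nitrogen. Neither C5 nor C3 carries a hydrogen on either side of the arrow.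

Two molecules on the left give one molecule on the right. C5-N1 forms, between the carbon of the chain and the nitrogen of the cyano group. S7-C3 forms, between the sulfur end of the chain and the cyano carbon. No atom leaves either partner, and no bond is gone on the product side. C5-N2 and N1-C3 are drawn triple on the left and as ring bonds on the right. The formal charges on N2 and S7 are absent from the product as drawn. The product holds a new five-membered thiadiazole ring. Its atoms, in order, are C5, N2, S7, C3 and N1.

The energies are electronic, in the gas phase; one set of geometries, optimised at B3LYP-D3(BJ)/def2-SVP, serves both levels; by reaction energy is meant the difference between the separate, relaxed molecules of the two sides. This step's reaction energy is -51.6 kcal/mol at B3LYP/def2-SVP and -58.0 kcal/mol at B3LYP-D3(BJ)/def2-SVP: the reaction energy shifts by -6.4 kcal/mol. Among the 61 steps counted for this class, the median shift is -7.0 kcal/mol, with eight of ten between -7.8 kcal/mol and -5.9 kcal/mol; this step is among those counted and lies inside that span. Given a further step of the class, take 7.0 kcal/mol off its reaction energy at B3LYP/def2-SVP to estimate the one at B3LYP-D3(BJ)/def2-SVP, with a margin of 1.1 kcal/mol, that span's farthest reach from its median; the margin is on the shift between the two levels alone, not on how accurate either level is. Applied to this step, the rule turns -51.6 kcal/mol into -58.6 kcal/mol (less 7.0 kcal/mol); the calculation at B3LYP-D3(BJ)/def2-SVP has -58.0 kcal/mol, 0.6 kcal/mol away, inside the margin. For steps much like this one the more reliable ωB97M-V/def2-TZVP puts the reaction energy about 8 kcal/mol lower than B3LYP-D3(BJ)/def2-SVP does, which would make it about -66 kcal/mol for this step.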